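A: On seeing the structures, the forecaster thought of a single cyclic loss of dihydrogen, with six atoms taking part. The reactant is `[H]/[N:9]=[C:3]1\O[C@H]2C[CH2:7][C@@H:4]12`, and the products are `[H][H]` and `N#CO[C@@H]1C=CC1`.

B: Let me read the changes off the drawing. H9 sits on N9 and H7 on C7. N9-H9 breaks, C7-H7 breaks, C3-C4 breaks, and H9-H7 forms. The ring of reacting atoms runs H9, N9, C3, C4, C7, H7. What did the forecaster make of the barrier?

A: The forecaster reasoned that opening the oxygen-containing four-membered ring should help the step. It expected this to pull the barrier below that of an ordinary dihydrogen elimination. The forecaster argued that two bonds to hydrogen and one carbon-carbon bond would have to give in one motion, and that the two hydrogens would be awkward to bring together. It concluded that the barrier should stay high all the same.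

B: And the geometry at the saddle point?

A: The forecaster pictured the new bond between the hydrogens as partly made and expected it to be stretched beyond its length in dihydrogen. It expected the bond from nitrogen to hydrogen to be stretched but not broken. The forecaster thought that the drive toward the products should be weighed against a hydrogen-hydrogen bond that would form late. On balance it guessed a central transition state.

B: Then the calculation. Whose numbers are they?

A: That has to be said in full.

The data set of Grambow, Pattanaik and Green reports no path followed down from this saddle point; it checked that the motion of the imaginary mode fits the bonds that change. The saddle point and the energies at B97-D3/def2-mSVP are the set's: electronic energies in the gas phase, each side as the set optimised it, the molecules of a side together as one complex. Ours, at B3LYP-D3(BJ)/def2-SVP on the set's geometries, are the bond orders (Wiberg, IAO basis), the IAO charges and any energy named at that level.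

B: Take the four forming and breaking bonds.

A: The calculation gives H9-H7 at 0.88 Å and C7-H7 at 1.62 Å and C3-C4 at 1.89 Å and N9-H9 at 1.56 Å at the transition state. For reference it gives N9-H9 measuring 1.03 Å in the reactant and C3-C4 measuring 1.52 Å. On the dihydrogen side it gives H9-H7 measuring 0.75 Å in the products' complex.

B: How far has each bond come in bond order?

A: On the shares of change: N9-H9 has made 66% of its change in bond order at the transition state, and C7-H7 has made 65% of its change in bond order. Next to these: C3-C4 has made 49% of its change in bond order, and H9-H7 has made 57% of its change in bond order. On the average: the four forming and breaking bonds have made 60% of their change in bond order on average.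

B: What of the two bonds that tighten?

A: The calculation gives a bond order of 1.36 for C7-C4 and a bond order of 2.29 for N9-C3. It also gives a synchronicity of 0.93 at the transition state.

B: Do the hydrogens carry unlike charges?

A: In the reactant the calculation finds H9 with a charge of 0.24 e in the reactant and H7 with a charge of 0.14 e. At the saddle point it finds H9 with a charge of 0.12 e at the transition state and H7 with a charge of -0.04 e.

B: Now the energies.

A: The calculation gives an 87.5 kcal/mol barrier above the reactant. It gives a reaction energy of 37.0 kcal/mol. For the way back it gives a 50.6 kcal/mol reverse barrier above the products' complex.

B: Then the verdicts, item by item. The barrier?

A: On the barrier: the blind forecast of 48.0 kcal/mol for the barrier lies 39.5 kcal/mol under the calculated value.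

B: The two lengths?

A: On the new bond: the blind forecast of 1.05 Å for H9-H7 at the transition state is 0.17 Å longer than the calculated value. On the bond from nitrogen: the forecast of 1.35 Å for N9-H9 is 0.21 Å shorter than the calculated value.

B: And the position of the saddle point?

A: On the position: the blind forecast that the transition state would be central holds: the transition state is central.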